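How high is the barrier of the step `Br[c:9]1o[cH:4][cH:2][cH:1]1.O=C1C=CC(=O)[CH:7]=[C:6]1Br>>O=C1C=CC(=O)[C@H:7]2[C@:9]3(Br)O[C@@H:4]([CH:2]=[CH:1]3)[C@@:6]12Br`, and what does "the barrier" mean when one saddle point carries several numbers?

The bonds change in a ring of six atoms: C9, C1, C2 and C4 come from `Br[c:9]1[cH:1][cH:2][cH:4]o1`, and C6 and C7 come from `O=C1C=CC(=O)[C:6](Br)=[CH:7]1`. C9-C7 and C4-C6 are the two new bonds. C9 and C6 each carry a bromine, while C4 and C7 each carry a hydrogen. In the drawn product, C1-C2 rises to a double bond, and C9-C1, C2-C4 and C7-C6 drop to single bonds. The transition state is endo.

As drawn, from left to right, this step is a Diels-Alder reaction.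

How high does this saddle point stand? What becomes of that height when the kind of energy changes, and what becomes of it when the level changes on the same geometries?

Unless the sentence names something else, read every energy as electronic energy at ωB97M-V/def2-TZVP on geometries from B3LYP-D3(BJ)/def2-SVP in the gas phase and every barrier as measured from the separated molecules. On this convention the step has a barrier that comes to 16.5 kcal/mol above the separated molecules, in electronic energy at ωB97M-V/def2-TZVP//B3LYP-D3(BJ)/def2-SVP in the gas phase.

Now the kinds of energy, one at a time. With the zero-point term included, the step has a barrier that comes to 17.1 kcal/mol above the separated molecules, in electronic energy with zero-point energy at ωB97M-V/def2-TZVP//B3LYP-D3(BJ)/def2-SVP in the gas phase. Enthalpy is the next kind, and the saddle point carries a barrier that comes to 16.7 kcal/mol above the separated molecules, in enthalpy at ωB97M-V/def2-TZVP//B3LYP-D3(BJ)/def2-SVP in the gas phase.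

The free energy of activation is the difference in Gibbs free energy between the saddle point and the separated molecules, at a given temperature and standard state.

With every mode treated as harmonic, the calculation arrives at a barrier that comes to 31.1 kcal/mol above the separated molecules, in free energy (harmonic, 1 atm) at ωB97M-V/def2-TZVP//B3LYP-D3(BJ)/def2-SVP in the gas phase. Seen as a shift, the barrier, counted from the separated molecules, rises by 14.6 kcal/mol when free energy (harmonic, 1 atm) takes the place of electronic energy at B3LYP-D3(BJ)/def2-SVP in the gas phase. The treatment of the low modes is the next choice, and it brings a barrier that comes to 31.7 kcal/mol above the separated molecules, in free energy (low modes after Grimme, 1 atm) at ωB97M-V/def2-TZVP//B3LYP-D3(BJ)/def2-SVP in the gas phase.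

The standard state is the remaining choice. The harmonic treatment on the new standard state brings a barrier that comes to 29.2 kcal/mol above the separated molecules, in free energy (harmonic, 1 M) at ωB97M-V/def2-TZVP//B3LYP-D3(BJ)/def2-SVP in the gas phase. The low-mode treatment on that same standard state brings a barrier that comes to 29.8 kcal/mol above the separated molecules, in free energy (low modes after Grimme, 1 M) at ωB97M-V/def2-TZVP//B3LYP-D3(BJ)/def2-SVP in the gas phase.

What happens when the geometries stay and the level changes? On the geometries optimised at B3LYP-D3(BJ)/def2-SVP, the saddle point's and those of the minima on both sides, the barrier in electronic energy above the separated molecules in the gas phase comes to 14.6 kcal/mol at B3LYP-D3(BJ)/def2-SVP, 26.8 kcal/mol at B3LYP/6-31G(d), 18.8 kcal/mol at B3LYP-D3(BJ)/def2-TZVP, 10.3 kcal/mol at PBE0-D3(BJ)/def2-SVP and 16.5 kcal/mol at ωB97M-V/def2-TZVP.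

Three shifts belong to that row, each taken against the level of the geometries. The first concerns a change of basis set: with B3LYP-D3(BJ)/def2-SVP as the reference, B3LYP-D3(BJ)/def2-TZVP//B3LYP-D3(BJ)/def2-SVP gives a barrier, counted from the separated molecules, that is 4.2 kcal/mol higher, in electronic energy in the gas phase. The second concerns a change of functional: with B3LYP-D3(BJ)/def2-SVP as the reference, PBE0-D3(BJ)/def2-SVP//B3LYP-D3(BJ)/def2-SVP gives a barrier, counted from the separated molecules, that is 4.3 kcal/mol lower, in electronic energy in the gas phase. The third concerns the remaining entry: with B3LYP-D3(BJ)/def2-SVP as the reference, B3LYP/6-31G(d)//B3LYP-D3(BJ)/def2-SVP gives a barrier, counted from the separated molecules, that is 12.2 kcal/mol higher, in electronic energy in the gas phase.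

Where does the step lead?

The path shows a 3.4 kcal/mol reaction energy between the minima at the two ends of the path, in electronic energy at B3LYP-D3(BJ)/def2-SVP in the gas phase.

The step has a -4.8 kcal/mol reaction energy between the minima at the two ends of the path, in electronic energy at ωB97M-V/def2-TZVP//B3LYP-D3(BJ)/def2-SVP in the gas phase.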